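In `FC(F)[C:6]#[N+:7][S-:8].C[CH:1]=[O:3]>>C[C@@H:1]1[C:6](C(F)F)=[N:7][S:8][O:3]1`, the nitrile carbon C6 carries a difluoromethyl group, and N7 and S8 next to it carry a formal positive and a formal negative charge; the carbonyl carbon C1 of acetaldehyde carries a methyl group and a hydrogen. The step drawn here, read from left to right, is a 1,3-dipolar cycloaddition of a nitrile sulfide to a carbonyl group. This way round is one of two ways in which these two partners could add; calculation alone does not settle which way such partners take in an experiment. Two bonds form: C6-C1 joins the nitrile carbon to the carbonyl carbon, and S8-O3 joins the terminal sulfur to the carbonyl oxygen. C6-N7, drawn as a triple bond in `FC(F)[C:6]#[N+:7][S-:8]`, is a double bond in the product, and C1-O3 drops to a single bond. The product `C[C@H:1]1[O:3][S:8][N:7]=[C:6]1C(F)F` carries no formal charge and is a five-membered ring of C1, C6, N7, S8 and O3. C1 is now a stereocentre, bearing O3 and C6 beside its methyl group and hydrogen. Geometries from B3LYP-D3(BJ)/def2-SVP; on them electronic energies in the gas phase, barriers from the separated molecules. From M06-2X/def2-TZVP to ωB97M-V/def2-TZVP this step's barrier goes from 16.4 kcal/mol to 14.6 kcal/mol: by -1.8 kcal/mol. For that change the class's median is -1.9 kcal/mol over 52 steps computed alike; eight of ten lie between -2.4 kcal/mol and -1.4 kcal/mol; this step lies inside that span. What carries over to a next step computed alike is the barrier at M06-2X/def2-TZVP plus the class's median, with an allowance of 0.5 kcal/mol, as an estimate of the barrier at ωB97M-V/def2-TZVP: among the steps counted the allowance covered eight of ten or more. With nothing added this step's barriers at M06-2X/def2-TZVP and at ωB97M-V/def2-TZVP lie 1.8 kcal/mol apart; the median puts the sum at 14.5 kcal/mol, a distance of 0.1 kcal/mol: within the allowance. None of the 52 steps counted is this step.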